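`CC/[CH:8]=[N+:7](\C)[CH2-:9].C[CH:5]=[CH2:2]`

Let us begin with the ring of five atoms in which the bonds change: C8, N7, C9, C5 and C2, in that order around the ring. Here is the reaction as drawn, with the reacting atoms labelled: `CC/[CH:8]=[N+:7](\C)[CH2-:9].C[CH:5]=[CH2:2]>>CC[C@H:8]1[N:7](C)[CH2:9][C@@H:5](C)[CH2:2]1`. The step drawn here, read from left to right, is a 1,3-dipolar cycloaddition of an azomethine ylide to an alkene.

We take the left side partner by partner. In `[CH2-:9]/[N+:7](C)=[CH:8]/CC`, N7 carries a formal positive charge and a methyl group. It has a double bond to C8 and a single bond to C9, a methylene end with a formal negative charge. C8 bears an ethyl group and one hydrogen. In `[CH2:2]=[CH:5]C`, C5 bears a methyl group and has a double bond to C2, the other methylene end on the board. On the right stands `CC[C@@H:8]1[CH2:2][C@H:5](C)[CH2:9][N:7]1C`, a five-membered ring with N7 in it, and the formal charges are gone.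

Two bonds form, C8-C2 and C9-C5. C8-N7 drops to a single bond, and C2-C5 drops to a single bond. In the drawn ring, C8 keeps its ethyl group and C5 keeps its methyl group, and both carbons are stereocentres. The transition state in the calculation is the endo one, with the methyl group on C5 as the reference group.

For everything that comes, the level is B3LYP-D3(BJ)/def2-SVP in the gas phase, the energies are given in electronic energy and a barrier is counted from the complex of the two partners, unless something else is named. We also agree that bond orders are Wiberg bond orders in the IAO basis. Along the path the bonds change in one stage.

We keep our eyes on the pairs C8 with C2 and C9 with C5. 1% of the way along the stretch of the path in which the bonds change, the electronic energy at B3LYP-D3(BJ)/def2-SVP in the gas phase lies 0.5 kcal/mol above the complex of the two partners; C8-C2 measures 2.75 Å (bond order 0.10), C9-C5 measures 2.81 Å (0.10).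

Where does the transition state lie? The transition state lies at 25% of the stretch of the path in which the bonds change.

How far have the bond changes come there? Judged by how far the bond changes have come at the transition state, 18% on average (under 40% early, over 60% late), the transition state is early; the per cent of the stretch says where it lies on the way, which is another measure.

And how high does the transition state stand? The calculation gives a barrier that comes to 1.4 kcal/mol in electronic energy above the complex of the two partners at B3LYP-D3(BJ)/def2-SVP in the gas phase. Beside it stands a barrier that comes to 2.6 kcal/mol in electronic energy above the complex of the two partners at ωB97M-V/def2-TZVP//B3LYP-D3(BJ)/def2-SVP in the gas phase.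

Now we return to the same pairs of atoms, C8 with C2 and C9 with C5. 99% of the way along the stretch of the path in which the bonds change, the electronic energy at B3LYP-D3(BJ)/def2-SVP in the gas phase lies 49.2 kcal/mol below the complex of the two partners; C8-C2 measures 1.76 Å (bond order 0.91), C9-C5 measures 1.64 Å (0.94). The path goes on beyond the point at 99% of that stretch: the energy there is still 12.9 kcal/mol above the minimum at the product end of the path. The step as a whole carries a -62.1 kcal/mol reaction energy in electronic energy between the minima at the two ends of the path at B3LYP-D3(BJ)/def2-SVP in the gas phase.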